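`C=C[N:2]=[N+:3]=[N-:9].CC(=O)OCC[C:4]#[CH:5]>>C=C[n:2]1[n:3][n:9][c:4](CCOC(C)=O)[cH:5]1` is the acetoxymethyl member, `C=C[N:2]=[N+:3]=[N-:9].CCOC[C:4]#[CH:5]>>C=C[n:2]1[n:3][n:9][c:4](COCC)[cH:5]1` the ethoxy member. One class holds both reactions shown: taken from left to right as drawn, either one is a 1,3-dipolar cycloaddition of an azide to an alkyne.

One swap between the two: the acetoxymethyl member has an acetoxymethyl group where the ethoxy member has an ethoxy group. Left-hand side of both: the vinyl azide `C=C[N:2]=[N+:3]=[N-:9]`, with the vinyl group on N2 and the azide chain running N2, N3, N9, plus a terminal alkyne, `CC(=O)OCC[C:4]#[CH:5]` for the acetoxymethyl member and `CCOC[C:4]#[CH:5]` for the ethoxy member. In each alkyne, C5 carries the hydrogen and C4 the side chain. Right-hand side: one molecule per member, `C=C[n:2]1[n:3][n:9][c:4](CCOC(C)=O)[cH:5]1` and `C=C[n:2]1[n:3][n:9][c:4](COCC)[cH:5]1`, each with a five-membered ring made of N2, N3, N9, C4 and C5. New on the right: N2-C5 and N9-C4, the two bonds that close the ring. No drawn bond is gone outright, though C5-C4, a triple bond on the left, is a ring bond on the right. Note on position: the changed group is not on a reacting atom but on a carbon next to one. On each side a methylene carbon is bonded to C4, and the group hangs on that methylene, with C4 an alkyne carbon on the left and a ring carbon on the right.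

Reactants and products keep the structures optimised at B3LYP-D3(BJ)/def2-SVP, at whichever level their energy is computed; for both members the reaction energy is taken between the separate, relaxed molecules of the two sides, right-hand side less left-hand side; the four reaction energies are electronic energies, computed for the gas phase; a difference of 1.0 kcal/mol or less is too close to call; above that, the lower reaction energy is the more negative or less positive one. At M06-2X/def2-TZVP, -69.2 kcal/mol is computed as the reaction energy of the acetoxymethyl member, -70.8 kcal/mol as that of the ethoxy member; the difference comes to 1.6 kcal/mol, and the lower value belongs to the ethoxy member. At ωB97M-V/def2-TZVP the acetoxymethyl member shows a reaction energy of -72.9 kcal/mol, the ethoxy member one of -74.0 kcal/mol; the ethoxy member's reaction energy is the lower of the two, by 1.1 kcal/mol. The difference, the ethoxy member's reaction energy less the acetoxymethyl member's, is itself a reaction energy: that of a formal exchange, the ethoxy member's reaction run forwards and the acetoxymethyl member's run backwards. As the level changes, the acetoxymethyl member's reaction energy shifts by -3.7 kcal/mol, the ethoxy member's by -3.2 kcal/mol; the difference reads -1.6 kcal/mol at M06-2X/def2-TZVP and -1.1 kcal/mol at ωB97M-V/def2-TZVP and so changes by 0.5 kcal/mol. Within the class (420 counted pairs from 327 reactions), by size, reaction energies shift by 3.4 kcal/mol in the median and differences change by 0.2 kcal/mol; eight in ten differences change by no more than 0.4 kcal/mol; for the 291 pairs that can be ranked at M06-2X/def2-TZVP, the ranking at ωB97M-V/def2-TZVP is the same in 268, reversed in none and too close to call in 23; that count includes this pair. On a further pair from this class, the difference at M06-2X/def2-TZVP serves as the estimate at ωB97M-V/def2-TZVP, to within 0.4 kcal/mol eight times out of ten; in 268 of the 291 ranked pairs the lower member stays the same; one reaction energy alone shifts by 3.4 kcal/mol in the median, at least double the 0.2 kcal/mol of a difference; what is measured is the change of level, not the error of either level. Carried over unchanged, this pair's difference would be off by 0.5 kcal/mol, outside the 0.4 kcal/mol allowed; the ranking is the same both times: the ethoxy member lies lower at M06-2X/def2-TZVP and at ωB97M-V/def2-TZVP.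

How often such an estimate holds was counted on some computed cases of the class; for further cases it may hold less often.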